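Both paths start from the same two molecules, and a careful reader looks at those two before asking for any number. One is `CC(=O)[N-:7]/[N+:6](C)=[N:3]/C`, a chain of three nitrogens: N7 carries the acetyl group, while N6 and N3 each carry a methyl group. The other is `N#CC[C:9]#[CH:5]`, an alkyne whose inner carbon C9 bears the cyanomethyl group and whose end carbon C5 bears hydrogen. The two ends of the nitrogen chain, N3 and N7, have to bond to the two alkyne carbons, and there are two ways of pairing them.

Path 1 is drawn as `CC(=O)[N-:7]/[N+:6](C)=[N:3]/C.N#CC[C:9]#[CH:5]>>CC(=O)[N:7]1[N:6](C)[N:3](C)[CH:5]=[C:9]1CC#N`: N3-C5 and N7-C9 form. Path 2 is drawn as `CC(=O)[N-:7]/[N+:6](C)=[N:3]/C.N#CC[C:9]#[CH:5]>>CC(=O)[N:7]1[N:6](C)[N:3](C)[C:9](CC#N)=[CH:5]1`: N3-C9 and N7-C5 form. On both paths N3-N6 drops to a single bond, and the triple bond between C5 and C9 becomes a double bond. Each product is a ring of five atoms, three nitrogens and two carbons. The two rings differ in where the cyanomethyl group stands: on the carbon next to N7 on path 1, on the carbon next to N3 on path 2.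

Talk of progress along a bond needs a yardstick: by bond order is meant the Wiberg bond order in the IAO basis, by charge the IAO charge, at B3LYP-D3(BJ)/def2-SVP. Three things then have to be known. How far has each new bond come at its transition state? How high is each barrier? And what distinguishes the two transition states?

Take the first pairing. N3-C5 stands at 32% of its change in bond order at the transition state of path 1, and N7-C9 stands at 28% of its change in bond order. Can either of these two bonds be said to stand ahead of its partner? N3-C5 and N7-C9 are about equally far along at the transition state of path 1. Now the second pairing. N3-C9 stands at 27% of its change in bond order at the transition state of path 2, and N7-C5 stands at 34% of its change in bond order. Where do the two saddle points lie along their paths? The transition state is early in both paths.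

The heights come next, and a sceptic wants the convention stated beforehand: unless something else is named, barriers are counted from the separated molecules and given in electronic energy, in the gas phase, at ωB97M-V/def2-TZVP//B3LYP-D3(BJ)/def2-SVP. Both paths share one zero, the two starting molecules apart from each other. How high, then, is each barrier? From path 2 to path 1 the barrier in electronic energy above the separated molecules at ωB97M-V/def2-TZVP//B3LYP-D3(BJ)/def2-SVP in the gas phase goes down by 6.1 kcal/mol, from 12.8 kcal/mol to 6.7 kcal/mol. The verdict on the two computed routes is plain: path 1 is favoured over path 2, of the paths computed.

What distinguishes the two saddle points themselves? The atoms that are forming the new bonds are the place to look, starting with the nitrogen that carries the acetyl group: the charge on N7 at the transition state of path 1, -0.26 e, is more negative than that at the transition state of path 2, -0.22 e. The other end of the chain comes next. Here the calculation has -0.20 e on N3 at the transition state of path 1, and beside it -0.18 e on N3 at the transition state of path 2. And the two alkyne carbons? One saddle point shows -0.21 e on C5 at the transition state of path 1 and -0.01 e on C9. The other shows -0.16 e on C5 at the transition state of path 2 and -0.06 e on C9.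

A careful reader also asks about the far end of each path, the two rings. How do the products compare? The reaction energy in electronic energy between the separate, relaxed molecules of the two sides at ωB97M-V/def2-TZVP//B3LYP-D3(BJ)/def2-SVP in the gas phase on path 2, -67.4 kcal/mol, is higher than that on path 1, -68.8 kcal/mol.

One check on the heights remains: what do the calculations that produced the geometries give for the two barriers? The barrier in electronic energy above the separated molecules at B3LYP-D3(BJ)/def2-SVP in the gas phase on path 1, 0.6 kcal/mol, is lower than that on path 2, 6.0 kcal/mol.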